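Faced with `C[C:3](=[O:4])[O:6][CH2:8][C@@H:7](C)c1ccc(F)cc1>>C[C:3]([OH:4])=[O:6].C[C:7](c1ccc(F)cc1)=[CH2:8]` the forecaster thought of a single move in which every change would happen in one pass.

The step drawn here, read from left to right, is an ester pyrolysis (syn elimination of an acid from a carboxylic or carbonic ester).

The forecaster reasoned that the acetate would leave C8 while H7 would travel from C7 to O4 through a cyclic arrangement. The forecaster argued that this step should be costly because a strong carbon-oxygen bond and a carbon-hydrogen bond would have to stretch before the new bonds paid anything back. Some help was expected from the substituents. The forecaster thought that a hydrogen on a tertiary benzylic carbon should be easier to pull off, and it reasoned that the new alkene should gain from conjugation with the aryl ring. The methyl on C7 was thought to stabilise that alkene as well. The para-fluorine was thought to be remote and roughly neutral. Against all this, the forecaster reasoned that a primary C8 would carry cationic character poorly, and it judged that the barrier should stay high. The forecaster assumed that the cyclic transition state would be entropically tight, and it reasoned that this would add to the free-energy barrier. These pulls were expected to end in one figure for that barrier. For the geometry, the forecaster pictured H7 roughly midway, though somewhat closer to O4 than a symmetric picture would have it. The forecaster concluded that bond breaking and bond making would both be well on but neither complete, which would make a central transition state.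

Now to the structures as drawn. O6 links the acetyl carbon C3 to the methylene carbon C8. C7 carries H7, a methyl group and the fluorinated ring. H7-O4 forms; H7-C7 and C8-O6 break. C3, O4, H7, C7, C8 and O6 make up the ring at the transition state. The products are acetic acid, `CC(=O)O`, and the alkene `C=C(C)c1ccc(F)cc1`.

The saddle point comes with a single imaginary frequency of 1427i cm-1, and the path runs in one stage. Within that mode, H7-O4 makes up 49% of the stretching of the three forming and breaking bonds in the imaginary mode, H7-C7 makes up 50% of the stretching of the three forming and breaking bonds in the imaginary mode and C8-O6 makes up 1% of the stretching of the three forming and breaking bonds in the imaginary mode. Next, along the path H7-C7 and H7-O4 change together.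

Take the carbon side of the hydrogen transfer. The optimised structures give H7-C7 at 1.10 Å at the reactant end of the path and H7-C7 at 1.33 Å at the transition state. The forecast of 1.38 Å for H7-C7 proved 0.05 Å too long, which counts as a hit.

On the oxygen side the saddle point has H7-O4 at 1.28 Å, set against H7-O4 at 0.98 Å at the product end of the path. The blind forecast of 1.22 Å for H7-O4 at the transition state proved 0.06 Å too short, which counts as a hit.

The leaving acetate is tied to carbon by C8-O6 at 1.43 Å at the reactant end of the path, and the computed saddle point has C8-O6 at 1.93 Å at the transition state. The four atoms on the two neighbouring carbons stand at an angle H7-C7-C8-O6 of 15° at the transition state.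

How far has each bond come? The charges are IAO charges and the bond orders are of Wiberg's kind, in the IAO basis, at B3LYP-D3(BJ)/def2-SVP. The saddle point carries H7-O4 with a bond order of 0.39 at the transition state, H7-C7 with a bond order of 0.42 and C8-O6 with a bond order of 0.43. The bond order of H7-C7 at the transition state, 0.42, and that of C8-O6, 0.43, are about the same. The neighbouring bonds in the ring show C7-C8 with a bond order of 1.29 at the transition state, O6-C3 with a bond order of 1.44 and C3-O4 with a bond order of 1.42.

The atoms tell their part too. The charges place H7 with a charge of 0.14 e at the reactant end of the path and H7 with a charge of 0.29 e at the transition state. On the acetate, the calculation has O6 with a charge of -0.34 e at the reactant end of the path and O6 with a charge of -0.44 e at the transition state.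

Counted as progress, H7-O4 has made 49% of its change in bond order, and H7-C7 has made 56% of its change in bond order. For the carbon-oxygen bond, C8-O6 has made 54% of its change in bond order. The three forming and breaking bonds have made 53% of their change in bond order on average, with a synchronicity of 0.96 at the transition state. The blind forecast that the transition state would be central holds: this is a central transition state.

That leaves the energy. Energies are given in free energy (low modes after Grimme, 1 atm) at ωB97M-V/def2-TZVP//B3LYP-D3(BJ)/def2-SVP in the gas phase and a barrier is counted from the minimum at the reactant end of the path, unless something else is named. The overall step comes with a reaction energy of 5.0 kcal/mol in free energy (low modes after Grimme, 1 atm) between the minima at the two ends of the path at ωB97M-V/def2-TZVP//B3LYP-D3(BJ)/def2-SVP in the gas phase. For a continuum medium, going from the gas phase to the SMD (solvation model based on density) continuum model of acetonitrile at B3LYP-D3(BJ)/def2-SVP, in electronic energy, moves the barrier, counted from the reactant at its lowest located minimum, by 0.0 kcal/mol: the two values count as about the same. Keeping the structures of the saddle point and of the minima on both sides as B3LYP-D3(BJ)/def2-SVP gave them, the barrier in free energy (low modes after Grimme, 1 atm) above the minimum at the reactant end of the path in the gas phase is 42.3 kcal/mol at B3LYP-D3(BJ)/def2-SVP, 41.9 kcal/mol at B3LYP-D3(BJ)/def2-TZVP, 43.2 kcal/mol at PBE0-D3(BJ)/def2-TZVP, 47.1 kcal/mol at ωB97X-D/def2-TZVP and 47.1 kcal/mol at ωB97M-V/def2-TZVP. The blind forecast of 44.0 kcal/mol for the barrier in free energy (low modes after Grimme, 1 atm) above the minimum at the reactant end of the path at ωB97M-V/def2-TZVP//B3LYP-D3(BJ)/def2-SVP in the gas phase proved 3.1 kcal/mol too low.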